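`C/[C:6](=[CH:8]/[C:9](c1ccco1)=[O:5])[O:3][SiH3:2]`

The reactant bears a silyl group on O3, and O3 is bonded to C6, which also carries a methyl group. C6 is double-bonded to C8, a carbon with one hydrogen, and C8 is joined to C9, which carries a furan ring and the carbonyl oxygen O5. The reaction as drawn is `C/[C:6](=[CH:8]/[C:9](c1ccco1)=[O:5])[O:3][SiH3:2]>>C[C:6](/[CH:8]=[C:9](/c1ccco1)[O:5][SiH3:2])=[O:3]`. As drawn, from left to right, this step is a 1,5-shift of a silyl group between the two oxygens of a silyl enol ether of a 1,3-dicarbonyl compound. Silicon leaves one oxygen for the other: O5-Si2 forms and O3-Si2 breaks. The chain between the two oxygens rearranges in the same step. C9-C8 rises to a double bond and C6-O3 rises to a double bond, while O5-C9 drops to a single bond and C8-C6 drops to a single bond. In the product the silyl group stands on the oxygen next to the furan ring, and the carbonyl group stands next to the methyl group. Each side holds one silicon-oxygen bond, one carbon-oxygen double bond and one carbon-carbon double bond in the chain. How high is the saddle point that separates these two structures? From which minimum is that height counted, and what becomes of the number when the level of theory changes? And where does the step end, relative to its start?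

For the numbers that follow, energies are given in electronic energy at ωB97M-V/def2-TZVP//B3LYP-D3(BJ)/def2-SVP in the gas phase, unless something else is named, and a barrier is counted from the reactant at its lowest located minimum. The calculation finds a 3.4 kcal/mol barrier at ωB97M-V/def2-TZVP//B3LYP-D3(BJ)/def2-SVP in the gas phase, in electronic energy, above the reactant at its lowest located minimum. The minimum at the reactant end of the path is a starting point of its own. Counted from there, the step has a 3.4 kcal/mol barrier at ωB97M-V/def2-TZVP//B3LYP-D3(BJ)/def2-SVP in the gas phase, in electronic energy, above the minimum at the reactant end of the path.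

The same geometries can also be taken to other levels. On the geometries optimised at B3LYP-D3(BJ)/def2-SVP, the saddle point's and those of the minima on both sides, the barrier in electronic energy above the reactant at its lowest located minimum in the gas phase comes to 3.9 kcal/mol at B3LYP-D3(BJ)/def2-SVP, 2.9 kcal/mol at M06-2X/6-31G(d), 4.1 kcal/mol at ωB97X-D/def2-TZVP and 3.4 kcal/mol at ωB97M-V/def2-TZVP. Against the level used for the geometries, in electronic energy in the gas phase, the change from B3LYP-D3(BJ)/def2-SVP to M06-2X/6-31G(d)//B3LYP-D3(BJ)/def2-SVP moves the barrier, counted from the reactant at its lowest located minimum, by 1.0 kcal/mol, which counts as about the same. For the second comparison, in electronic energy in the gas phase, the change from B3LYP-D3(BJ)/def2-SVP to ωB97X-D/def2-TZVP//B3LYP-D3(BJ)/def2-SVP moves the barrier, counted from the reactant at its lowest located minimum, by 0.2 kcal/mol, which counts as about the same.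

The path closes with a 0.1 kcal/mol reaction energy at B3LYP-D3(BJ)/def2-SVP in the gas phase, in electronic energy, between the minima at the two ends of the path. The step ends with a 0.2 kcal/mol reaction energy at ωB97M-V/def2-TZVP//B3LYP-D3(BJ)/def2-SVP in the gas phase, in electronic energy, between the minima at the two ends of the path.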